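Let us start with the bonds, and put the drawing on the board: `[CH2:6]=[S+:5][O-:8].CCOC(=O)C[C:3]#[CH:2]>>CCOC(=O)C[C:3]1=[CH:2][O:8][S:5][CH2:6]1`. C6-C3 and O8-C2 are the two bonds that form. C6-S5, drawn double on the left, drops to a single bond, and C3-C2, drawn triple, drops to a double bond. The drawing shows no bond lost outright, and S5 stays joined to both C6 and O8. The step drawn here, read from left to right, is a 1,3-dipolar cycloaddition of a sulfine (a thiocarbonyl oxide) to an alkyne. Partner A is `[CH2:6]=[S+:5][O-:8]`, which bears S5, C6 and O8, and partner B is `[CH:2]#[C:3]CC(=O)OCC`, which bears C2 and C3.

Now we look at what sits where. In partner A, C6 is a bare methylene end, S5 carries the formal positive charge and O8 the formal negative one. In partner B, C2 is the terminal alkyne carbon with its hydrogen, and C3 carries a methylene that leads on to the ethyl ester group. The product holds a five-membered ring, and the ester side chain hangs on C3.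

That leaves us with some questions. Do the new bonds arise in a single passage, or is there an intermediate on the way? How far has each come at the saddle point? Which partner gives electrons? How high is the climb, and where does it end?

The path runs in one stage. The saddle point has a single imaginary frequency of 481i cm-1, and its reacting atoms form a ring of five atoms. Its geometry shows 2.19 Å for C6-C3 and 2.18 Å for O8-C2 at the transition state. The path ends with C6-C3 measuring 1.51 Å at the product end of the path and O8-C2 measuring 1.35 Å.

To say how far each bond has come, we fix our terms: by bond order is meant the Wiberg bond order in the IAO basis, by charge the IAO charge, at B3LYP-D3(BJ)/def2-SVP. Which of the two new bonds has come further? The bond order of C6-C3 at the transition state, 0.36, is larger than that of O8-C2, 0.30. As for progress, C6-C3 stands at 36% of its change in bond order at the transition state, and O8-C2 stands at 28% of its change in bond order. The calculation puts the pair at a synchronicity of 0.87 at the transition state. On average the two forming bonds stand at 32% of their change in bond order at the transition state, and the transition state is early. Around the bonds already present, the saddle point has a C6-S5 bond order of 1.38 at the transition state, a C3-C2 bond order of 2.48 and an S5-O8 bond order of 1.16.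

Which way does charge go between the partners? Partner B has given up 0.05 e of charge at the transition state, and partner A has taken up 0.05 e of charge at the transition state.

Now we turn to the energies. What follows is electronic energy at ωB97M-V/def2-TZVP on geometries from B3LYP-D3(BJ)/def2-SVP in the gas phase, with each barrier counted from the separated molecules, wherever nothing else is named. The climb to the saddle point is a barrier that comes to 21.7 kcal/mol above the separated molecules, in electronic energy at ωB97M-V/def2-TZVP//B3LYP-D3(BJ)/def2-SVP in the gas phase. And where does the step end? The ring closes with a reaction energy that comes to -53.3 kcal/mol between the separate, relaxed molecules of the two sides, in electronic energy at ωB97M-V/def2-TZVP//B3LYP-D3(BJ)/def2-SVP in the gas phase.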